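The reaction as drawn is `C[O:5][C:6]Cc1ncco1.CC[SiH3:4]>>CC[SiH2:4][C@H:6](Cc1ncco1)[O:5]C`. On the left, C6 carries two groups: the methoxy oxygen O5 and a methylene group that joins it to an oxazole ring. Si4 carries an ethyl group and three hydrogens, H4 among them. On the right, C6 holds O5, Si4, the former H4 and that same methylene group, and the oxazole ring is drawn unchanged. As drawn, from left to right, this step is an insertion of a singlet carbene into the Si-H bond of a hydrosilane. Partner A is `C[O:5][C:6]Cc1ncco1`, which bears O5 and C6, and partner B is `CC[SiH3:4]`, which bears Si4 and H4.

C6-Si4 and C6-H4 form in this step and Si4-H4 breaks, so both new bonds end on C6, and their other ends, Si4 and H4, start out bonded to each other. What the drawing leaves open is how the three changes are shared out along the path, which partner gives electrons, and what each partner pays to reach the shape of the saddle point.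

How long are the three bonds at that point? The optimised structure, a saddle point with a single imaginary frequency of 106i cm-1, has C6-Si4 at 2.23 Å and C6-H4 at 2.12 Å and Si4-H4 at 1.54 Å at the transition state. For comparison, the ends of the path have Si4-H4 measuring 1.49 Å at the reactant end of the path, C6-Si4 measuring 1.91 Å at the product end of the path and C6-H4 measuring 1.11 Å.

The bond orders are of Wiberg's kind, in the IAO basis and the charges are IAO charges, at B3LYP-D3(BJ)/def2-SVP. How far has each bond come by then? C6-Si4 has made 43% of its change in bond order at the transition state, C6-H4 has made 14% of its change in bond order, and Si4-H4 has made 18% of its change in bond order. The three forming and breaking bonds have made 25% of their change in bond order on average. C6-Si4 is further along than C6-H4 at the transition state; Si4-H4 and C6-H4 are about equally far along at the transition state. This is an early transition state. O5-C6 is drawn single on both sides, and the calculation shows an O5-C6 bond order of 1.45 at the transition state.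

Which partner gives electrons? Here partner A has given up 0.11 e of charge at the transition state, and partner B has taken up 0.11 e of charge at the transition state. As for the frontier orbitals, the gap from the HOMO of partner A to the LUMO of partner B at B3LYP-D3(BJ)/def2-SVP, 6.3 eV, is smaller than the gap from the HOMO of partner B to the LUMO of partner A at B3LYP-D3(BJ)/def2-SVP, 7.0 eV.

Here the level is ωB97X-D/def2-TZVP//B3LYP-D3(BJ)/def2-SVP in the gas phase, energies are told in electronic energy and a barrier is measured from the separated molecules, save where something else is named. What does it cost to bend each partner into its shape at the saddle point? The electronic distortion energy of partner A at B3LYP-D3(BJ)/def2-SVP in the gas phase, 1.1 kcal/mol, is smaller than that of partner B, 9.2 kcal/mol. Held in those shapes, the two partners show an electronic interaction energy of -14.0 kcal/mol between the two distorted partners at the transition state at B3LYP-D3(BJ)/def2-SVP in the gas phase.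

How high is the saddle point? The calculation gives a barrier of 4.4 kcal/mol at ωB97X-D/def2-TZVP//B3LYP-D3(BJ)/def2-SVP in the gas phase, in electronic energy, above the complex of the two partners. Beside it stands a barrier of -0.4 kcal/mol at ωB97X-D/def2-TZVP//B3LYP-D3(BJ)/def2-SVP in the gas phase, in electronic energy, above the separated molecules. Counted from the separated molecules this barrier is negative: the two first bind to a complex 4.8 kcal/mol below them, and the saddle point still lies below where they started. Where does the step end? It ends with a -73.2 kcal/mol reaction energy at ωB97X-D/def2-TZVP//B3LYP-D3(BJ)/def2-SVP in the gas phase, in electronic energy, between the separate, relaxed molecules of the two sides.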